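Exam question: for the step `C1C[C@@H](C)[C@@]2(OC(=O)[C:8](=[CH2:7])C2)[C@H](C1)C.[CH:9]1CCCCC1>>C1CC[C@@H](C)[C@@]2(OC(=O)[C:8]([CH2:7][CH:9]3CCCCC3)C2)[C@H]1C`, which bonds change, what are their lengths at the transition state, and how large is the barrier?

The substrate holds a five-membered lactone ring joined through a spiro carbon to a cyclohexane ring, and that cyclohexane ring carries two methyl groups on the carbons next to the spiro carbon. C7 is a methylene group with two hydrogens and a double bond to C8. C8 sits in the lactone ring, bonded to the carbonyl carbon on one side and to a ring methylene group on the other. C9 is the radical carbon of the cyclohexyl radical, with one hydrogen and two ring methylene neighbours. In kind, the step is an addition of a carbon radical to the methylene end of an alkene that bears a carbonyl group. As drawn, one bond forms, C7-C9, none breaks, and C7-C8 turns into a single bond. In the product C8 is the radical centre, bonded to the carbonyl carbon.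

What lengths do the two bonds have at the transition state? The substrate has C7-C8 at 1.32 Å at the reactant end of the path. The computed saddle point shows C7-C9 at 2.37 Å at the saddle point and C7-C8 at 1.34 Å at the saddle. The product has a C7-C9 separation of 1.54 Å at the end of the path and C7-C8 at 1.48 Å at the path's end.

How large is the barrier, and where does the step finish? For the energies, numbers mean gas-phase free energy (1 atm, 298 K, Grimme's treatment of low modes), measured from the complex of both partners. A neural network potential named OrbMol v2 produced the geometries and energies. The calculation returns a barrier of 4.7 kcal/mol for this step. This step has a reaction energy that comes to -28.8 kcal/mol from the first minimum to the last. Just one starting arrangement and conformer of the partners was followed. The potential stands in for ωB97M-V with def2-TZVPD.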